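Take what sits on the reacting atoms of `c1ccc(/[CH:2]=[CH:4]/[O:7][CH2:9][C:5]#[CH:1])cc1>>c1ccc([C@H:2]([CH:1]=[C:5]=[CH2:9])[CH:4]=[O:7])cc1`: a phenyl group on C2, a hydrogen and the ether oxygen O7 on C4, and a terminal alkyne reached through the methylene carbon C9. The step drawn here, read from left to right, is a propargyl Claisen-type [3,3]-sigmatropic rearrangement to an allene. The reactant is an ether. O7 joins the alkene carbon C4 on one side and the methylene carbon C9 on the other. The C2-C4 double bond is drawn trans, with the phenyl group on C2 and O7 on C4 across from each other, and each of these two carbons also carries one hydrogen. C9 bears two hydrogens and links O7 to the alkyne carbon C5, whose triple bond runs out to C1, the end carbon with its single hydrogen. The two ends of this chain are C2 and C1, and between them stand C4, O7, C9 and C5. The new bond C2-C1 forms between those ends, and O7-C9 breaks in the same step. One bond forms and one breaks; the other changes are changes of order along the chain. C4-O7 rises to a double bond, C2-C4 drops to a single bond, C5-C1 drops from triple to double, and C9-C5 rises to a double bond. At the saddle point the six reacting atoms form a ring. The product `[CH2:9]=[C:5]=[CH:1][C@H:2]([CH:4]=[O:7])c1ccccc1` has an aldehyde at C4 and an allene running from C1 through C5 to a methylene end at C9. C2 is now a stereocentre, bearing the phenyl group, a hydrogen, the aldehyde carbon C4 and the allene carbon C1. Electronic energies in the gas phase, barriers from the reactant at its lowest located minimum; both levels on geometries from B3LYP-D3(BJ)/def2-SVP. This step's barrier reads 29.9 kcal/mol at B3LYP/def2-SVP and 26.6 kcal/mol at B3LYP-D3(BJ)/def2-SVP, a move by -3.3 kcal/mol. That move has a median of -2.3 kcal/mol in its class (112 steps computed alike) and runs from -3.9 kcal/mol to -1.1 kcal/mol in eight of ten: this step lies inside that span. Add the class's median to a barrier at B3LYP/def2-SVP: in eight of ten or more of these steps the sum lay within 1.6 kcal/mol of the barrier at B3LYP-D3(BJ)/def2-SVP; on a next step of the class allow for as much. For this step the sum is 27.6 kcal/mol and the barrier at B3LYP-D3(BJ)/def2-SVP 26.6 kcal/mol: 1.0 kcal/mol apart, within the allowance; without the median added the miss is 3.3 kcal/mol; this step is one of the 112 steps counted.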